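On the left of the drawing stand the substrate and the cyclohexyl azide, and on the right stands the triazole: `N#Cc1ccc(O[C@H]2CC[C@H](NCC(=O)N3[C@H](C#N)CC[C@@H]3[C:6]#[CH:4])CC2)nc1.C1CCC([N:3]=[N+:7]=[N-:5])CC1>>N#Cc1ccc(O[C@H]2CC[C@H](NCC(=O)N3[C@H](C#N)CC[C@@H]3[c:6]3[cH:4][n:3](C4CCCCC4)[n:7][n:5]3)CC2)nc1`. The drawing shows a cycloaddition of an azide to a terminal alkyne that gives the 1,4-triazole.

The substrate carries its alkyne on a pyrrolidine ring. C6 is bonded to the ring carbon beside the amide nitrogen, and C4 is the alkyne carbon that bears the hydrogen. The ring carbon on the other side of that nitrogen carries a cyano group. From the amide carbonyl a short chain runs through a secondary amine to a cyclohexane ring, and an ether oxygen links that ring to a pyridine ring with a second cyano group. In the azide, N3 bears the cyclohexyl group, N7 is the central nitrogen and N5 is the terminal one. In the product, C4-N3 and C6-N5 are the new bonds, and they close the triazole ring.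

The forecaster was shown the structures, the changing bonds, the method and what was asked, and no number. It reasoned that distortion would make up the main part of the barrier. The azide would have to bend strongly from linearity, and the alkyne would have to bend as well. The forecaster judged that neither partner was strongly activated. The amide nitrogen near the alkyne should lower the barrier only slightly, and the remote cyano groups and the pyridine ring should have little direct effect. The contacts that bind the two partners should be partly lost at the transition state, and that loss should add to the barrier.

For the forming bonds, only a small difference in length was expected. The terminal nitrogen N5 should be the freer end, and the ring substituent on C6 should offset this only in part. The forecaster reasoned that C4-N3 would be the longer bond, since the cyclohexyl group on N3 would impede the approach. C6-N5 should then be the shorter one.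

Both geometries and energies were obtained with OrbMol v2, which is a neural network potential. The potential mimics ωB97M-V with def2-TZVPD. A small network taught on related steps at the potential's target DFT level corrected geometries and energies alike. The scale is gas-phase electronic energy, from the two partners' complex.

The drawn reaction carries a reaction energy of -73.7 kcal/mol, between the two end minima. The calculation puts the step at an activation barrier of 23.5 kcal/mol. The blind guess of 22.0 kcal/mol for the barrier came out 1.5 kcal/mol too low. Just one starting conformer and arrangement of the partners was followed.

GFN2-xTB gave charges and Wiberg bond orders. For scale, the triazole has C4-N3 measuring 1.35 Å at the end of the path and C6-N5 measuring 1.35 Å at the end of the path. Inside the two partners, the saddle point shows a C4-C6 bond order of 2.58 at the saddle, an N3-N7 bond order of 1.50 and an N7-N5 bond order of 2.04. Between the partners, it has a C4-N3 bond order of 0.25 and a C6-N5 bond order of 0.26.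

At N3, the optimised structure shows C4-N3 of length 2.13 Å at the saddle. The guess of 2.18 Å for C4-N3 was 0.05 Å too long. Turning to the terminal nitrogen, the computed geometry gives a C6-N5 length of 2.14 Å in the transition state. The guess of 2.08 Å for C6-N5 came out 0.06 Å too short.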